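On the alkene `[CH2:2]=[C:3](C)OC`, C3 carries a methyl group and a methoxy group, and C2 is a bare methylene end. The partner is the nitrone `[CH2:9]=[N+:4]([O-:7])CC(=O)OC`, with an ester-bearing chain on N4, and with O7 and the methylene carbon C9 as its two reacting ends. The reaction as drawn is `COC(=O)C[N+:4](=[CH2:9])[O-:7].CO[C:3](C)=[CH2:2]>>COC(=O)C[N:4]1[CH2:9][CH2:2][C@:3](C)(OC)[O:7]1`. Two bonds form, C9-C2 and O7-C3, and a ring of five atoms closes. What differs between the two members? One group: the methoxy group on C3 gives way to an ethyl group in `C=C(C)CC`. That group stands directly on an atom that gains a bond, and both members are taken on the exo path. Endo and exo go by the alkene's methyl group here, and not by the group that is varied.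

What should this swap do to the barrier? The forecaster expected the methoxy lone pair to push the occupied frontier orbital of the alkene up much further than the ethyl group would. The forecaster reasoned that the main interaction would run from that orbital into the empty orbital of the nitrone, and that a smaller gap between them would lower the barrier. The forecaster concluded that the methoxy member would have the lower barrier, and it guessed a size for the gap.

Unless something else is named, an energy here is an electronic energy at ωB97M-V/def2-TZVP on geometries from B3LYP-D3(BJ)/def2-SVP in the gas phase and a barrier is counted from the separated molecules. The blind forecast that the methoxy member would have the lower barrier holds: the barrier in electronic energy above the separated molecules at ωB97M-V/def2-TZVP//B3LYP-D3(BJ)/def2-SVP in the gas phase for the ethyl member, 11.8 kcal/mol, is higher than that for the methoxy member, 10.4 kcal/mol. In the calculation, the barrier in electronic energy above the separated molecules at ωB97M-V/def2-TZVP//B3LYP-D3(BJ)/def2-SVP in the gas phase of the methoxy member lies 1.4 kcal/mol below that of the ethyl member. On the size of that gap, the blind forecast of 3.0 kcal/mol for the gap by which the methoxy member would lie below the other, both barriers taken in electronic energy above the separated molecules at ωB97M-V/def2-TZVP//B3LYP-D3(BJ)/def2-SVP in the gas phase, came out 1.6 kcal/mol too large, which counts as a hit.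

A gap between two barriers leaves open what differs at the saddle points. By bond order is meant the Wiberg bond order in the IAO basis, by charge the IAO charge, at B3LYP-D3(BJ)/def2-SVP. The transition state is early in both members.

The varied group stands on C3. The bond to ask about next is O7-C3. How long is it in each member? O7-C3 at the transition state of the methoxy member, 2.32 Å, is longer than that bond at the transition state of the ethyl member, 2.22 Å. Then the other new bond, at the methylene end of the alkene: what of C9-C2? The two members are about the same in the C9-C2 distance and the charge on C9, all at the transition state. The methoxy member has 2.15 Å for C9-C2 and 2.32 Å for O7-C3 at the transition state of the methoxy member, and the ethyl member has 2.17 Å for C9-C2 and 2.22 Å for O7-C3 at the transition state of the ethyl member.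

Distances leave the charges open. What sits on O7? The charge on O7 at the transition state of the methoxy member, -0.52 e, is more negative than that at the transition state of the ethyl member, -0.47 e. And on C3, the atom that bears the varied group? The charge on C3 at the transition state of the ethyl member, 0.09 e, is more negative than that at the transition state of the methoxy member, 0.25 e.

Where does each member end up once the ring has closed? The reaction energy in electronic energy between the separate, relaxed molecules of the two sides at ωB97M-V/def2-TZVP//B3LYP-D3(BJ)/def2-SVP in the gas phase for the methoxy member, -40.8 kcal/mol, is lower than that for the ethyl member, -39.4 kcal/mol.

Does the O7-C3 distance at the transition state go along with the barrier in this pair?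

In this pair the lower barrier in electronic energy above the separated molecules at ωB97M-V/def2-TZVP//B3LYP-D3(BJ)/def2-SVP in the gas phase goes with the longer O7-C3 distance at the transition state.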